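What can be read off the drawings before any energy is asked for? In `F[C:1]([CH:5]=[C:3]=[O:10])=[O:8]` a fluorine sits on C1, which also carries the oxygen O8; C5 bears one hydrogen and links C1 to C3, the carbon that is doubly bonded to O10. In `C[CH:6]=[O:7]` a methyl group and a hydrogen sit on C6, next to O7. Two bonds are new in the product `C[C@H:6]1[O:8][C:1](F)=[CH:5][C:3](=[O:10])[O:7]1`: O8-C6 forms and C3-O7 forms, and a six-membered ring is the result.

How high should the climb be? The forecaster pictured both new bonds closing in one event. It reasoned that a lone pair on O7 could reach C3 at small cost in rehybridisation. It thought that a lone pair on O8 would already point toward the place where C6 arrives, so the barrier should stay low. The forecaster expected the fluorine to make the ketene partner readier to accept O7, and it expected the methyl group to add a small cost. For the reaction energy, the forecaster argued that two pi bonds would be traded for two strong sigma bonds, and it expected a release of energy tempered by the ring.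

A number means nothing until its convention is fixed: the level is ωB97M-V/def2-TZVP//B3LYP-D3(BJ)/def2-SVP in the gas phase and the energies are given in electronic energy, unless something else is named; a barrier is counted from the separated molecules. With that fixed, the saddle point has a barrier of 2.6 kcal/mol in electronic energy above the separated molecules at ωB97M-V/def2-TZVP//B3LYP-D3(BJ)/def2-SVP in the gas phase. On the height of the climb, the blind forecast of 11.0 kcal/mol for the barrier in electronic energy above the separated molecules at ωB97M-V/def2-TZVP//B3LYP-D3(BJ)/def2-SVP in the gas phase lies 8.4 kcal/mol over the calculated value. The blind forecast of -24.0 kcal/mol for the reaction energy in electronic energy between the separate, relaxed molecules of the two sides at ωB97M-V/def2-TZVP//B3LYP-D3(BJ)/def2-SVP in the gas phase lies 3.9 kcal/mol under the calculated value.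

Which kind of energy is meant? The next kind gives a barrier of 5.0 kcal/mol in electronic energy with zero-point energy above the separated molecules at ωB97M-V/def2-TZVP//B3LYP-D3(BJ)/def2-SVP in the gas phase. Then comes a barrier of 4.1 kcal/mol in enthalpy above the separated molecules at ωB97M-V/def2-TZVP//B3LYP-D3(BJ)/def2-SVP in the gas phase. The free energy of activation is the difference in Gibbs free energy between the saddle point and its reference, thermal and entropic terms included. In the harmonic treatment the calculation finds a barrier of 17.7 kcal/mol in free energy (harmonic, 1 atm) above the separated molecules at ωB97M-V/def2-TZVP//B3LYP-D3(BJ)/def2-SVP in the gas phase. Does the handling of the low modes matter? It leads to a barrier of 17.8 kcal/mol in free energy (low modes after Grimme, 1 atm) above the separated molecules at ωB97M-V/def2-TZVP//B3LYP-D3(BJ)/def2-SVP in the gas phase. And the standard state? With the other one, the same treatment yields a barrier of 15.9 kcal/mol in free energy (low modes after Grimme, 1 M) above the separated molecules at ωB97M-V/def2-TZVP//B3LYP-D3(BJ)/def2-SVP in the gas phase.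

What do other levels say on the same geometries? Side by side, on the geometries optimised at B3LYP-D3(BJ)/def2-SVP, the saddle point's and those of the minima on both sides, the barrier in electronic energy above the separated molecules in the gas phase comes to -1.8 kcal/mol at B3LYP-D3(BJ)/def2-SVP, 3.1 kcal/mol at B3LYP/6-31G(d), 0.8 kcal/mol at M06-2X/6-31G(d), 0.7 kcal/mol at ωB97X-D/def2-SVP and 2.6 kcal/mol at ωB97M-V/def2-TZVP. Against the geometry's own level, set against B3LYP-D3(BJ)/def2-SVP, B3LYP/6-31G(d)//B3LYP-D3(BJ)/def2-SVP raises the barrier, counted from the separated molecules, by 5.0 kcal/mol, both in electronic energy in the gas phase. Likewise, set against B3LYP-D3(BJ)/def2-SVP, M06-2X/6-31G(d)//B3LYP-D3(BJ)/def2-SVP raises the barrier, counted from the separated molecules, by 2.7 kcal/mol, both in electronic energy in the gas phase. For the third, set against B3LYP-D3(BJ)/def2-SVP, ωB97X-D/def2-SVP//B3LYP-D3(BJ)/def2-SVP raises the barrier, counted from the separated molecules, by 2.5 kcal/mol, both in electronic energy in the gas phase.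

What remains is the medium. For toluene, going from the gas phase to a conductor-like polarizable continuum model of toluene at B3LYP-D3(BJ)/def2-SVP, in electronic energy, raises the barrier, counted from the separated molecules, by 1.2 kcal/mol. For acetonitrile, going from the gas phase to a conductor-like polarizable continuum model of acetonitrile at B3LYP-D3(BJ)/def2-SVP, in electronic energy, raises the barrier, counted from the separated molecules, by 2.2 kcal/mol. With the other model of acetonitrile, going from the gas phase to the SMD (solvation model based on density) continuum model of acetonitrile at B3LYP-D3(BJ)/def2-SVP, in electronic energy, raises the barrier, counted from the separated molecules, by 1.4 kcal/mol.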